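How far along its path does the saddle point of this step lie, and where does that place the step among others of its class?

At the reactant end of the path, before any bond has started to change, there is one molecule, `FC(F)(F)[n:6]1[n:1][n:3][c:9](-c2ccccc2)[n:8]1`. The reaction as drawn is `FC(F)(F)[n:6]1[n:1][n:3][c:9](-c2ccccc2)[n:8]1>>FC(F)(F)[N-:6][N+:8]#[C:9]c1ccccc1.[N:1]#[N:3]`. As drawn, from left to right, this step is a loss of dinitrogen from a 2,5-disubstituted tetrazole to a nitrile imine.

Going round the reactant, the ring has five members, four nitrogens and one carbon, in the sequence N6, N1, N3, C9, N8, and N8 is bonded back to N6. The trifluoromethyl group sits on N6 and the phenyl group sits on C9. N1, N3 and N8 carry no substituent. N1 is the direct neighbour of the nitrogen that bears the trifluoromethyl group, and N3 is the direct neighbour of the carbon that bears the phenyl group. N8 stands between the two substituted atoms, bonded to both N6 and C9.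

Two bonds break in this step, C9-N3 and N6-N1. Both flank the link between N1 and N3, so cutting them takes N1 and N3 out of the ring as a pair. The step forms no bond between atoms that were apart in the reactant. One product is dinitrogen, `[N:1]#[N:3]`, in which N1 and N3 are drawn with a triple bond. The other is the open chain `FC(F)(F)[N-:6][N+:8]#[C:9]c1ccccc1`. In this chain the trifluoromethyl group is on N6, N6 is bonded to N8, and N8 is joined to C9 by a drawn triple bond. C9 still bears the phenyl group. The chain carries a formal negative charge on N6 and a formal positive charge on N8.

Atom by atom, the neighbours read as follows. C9 has N3, N8 and the phenyl group in the reactant, and N8 and the phenyl group in the product. N6 has N1, N8 and the trifluoromethyl group in the reactant, and N8 and the trifluoromethyl group in the product. N1 and N3 keep each other as partners. N8 keeps both N6 and C9. The path runs from the saddle point to this reactant at one end and to this pair of products at the other.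

How far a bond has come means the share that it has made of its change in Wiberg bond order between the path's two ends; energies are electronic, at B3LYP-D3(BJ)/def2-SVP, in the gas phase, counted from the minimum at the reactant end of the path. This step's barrier is 31.1 kcal/mol and its reaction energy +7.8 kcal/mol. At the saddle point C9-N3 measures 1.75 Å (bond order 0.55) and N6-N1 measures 2.21 Å (bond order 0.29). On the mean the two breaking bonds have come 67% of their way at the saddle point; the 74 steps of its class computed alike show a median of 68%, eight of ten between 67% and 71%: this step lies at the lower edge of that span. Of these steps the half with a reaction energy of +20.4 kcal/mol or under has its saddle points at a median of 68%, the other half at 69%: in this class the two halves do not part clearly; this step is of the less uphill half. Over 87 classes computed alike the classes' saddle points lie at a median of 27% in the most downhill third of the classes, by their median reaction energies (-107.9 kcal/mol to -31.5 kcal/mol), of 39% in the middle third and of 51% in the third at the uphill end (-9.5 kcal/mol to +39.7 kcal/mol); this step's class, at +20.4 kcal/mol, stands in the last third; for related steps textbooks know this direction, the more downhill the earlier the saddle point, as the Hammond postulate.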